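`C1CCC(/[CH:5]=[CH:3]/[O:8][CH2:2][C:1]#[CH:9])C1>>C1CCC([C@H:5]([CH:9]=[C:1]=[CH2:2])[CH:3]=[O:8])C1`

`CCOC(=O)/[CH:5]=[CH:3]/[O:8][CH2:2][C:1]#[CH:9]>>CCOC(=O)[C@H:5]([CH:9]=[C:1]=[CH2:2])[CH:3]=[O:8]`

Each of the two reactions drawn here, read from left to right, is a propargyl Claisen-type [3,3]-sigmatropic rearrangement to an allene.

The cyclopentyl member and the ethoxycarbonyl member share one chain of six atoms. C5 is double-bonded to C3, C3 is bonded to O8, O8 to the methylene carbon C2, and C2 to C1, which is triple-bonded to the terminal carbon C9. Each reactant is an ether: O8 joins the alkene carbon C3 to a propargyl group made up of C2, C1 and C9. In both members the C5-C9 bond forms between the two ends of the chain, and O8-C2 breaks at its centre. C3-O8 rises to a double bond, C5-C3 drops to a single bond, C2-C1 rises to a double bond, and C1-C9 goes from a triple to a double bond. The reacting atoms form a ring of six atoms at the transition state. The one group that is changed sits on C5, an atom that gains a bond. The cyclopentyl member has a saturated ring of five carbons there, attached through one ring carbon; the ethoxycarbonyl member has a carbonyl carbon there, bearing an ethoxy group. Each product carries on C5 an aldehyde, with C3 doubly bonded to O8, and an allene running from C9 through C1 to the methylene end C2.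

Every barrier below is an electronic energy at B3LYP-D3(BJ)/def2-SVP; gaps of 1.0 kcal/mol or less are left uncalled; either member's barrier starts from the reactant at its lowest located minimum; the geometries come from the gas phase for both media.

The cyclopentyl member's barrier stands at 26.4 kcal/mol and the ethoxycarbonyl member's at 30.2 kcal/mol in the gas phase; the cyclopentyl member's is the lower by 3.8 kcal/mol.

The cyclopentyl member comes to a barrier of 26.4 kcal/mol in a conductor-like polarizable continuum model of toluene, the ethoxycarbonyl member to one of 30.4 kcal/mol: the two lie 4.0 kcal/mol apart, and the cyclopentyl member has the lower barrier.

Going from the gas phase to the conductor-like model of toluene, the barrier of the cyclopentyl member moves by 0.0 kcal/mol, that of the ethoxycarbonyl member by +0.2 kcal/mol; the gap between the two, counted as the ethoxycarbonyl member's barrier less the cyclopentyl member's, changes from +3.8 kcal/mol to +4.0 kcal/mol, by 0.2 kcal/mol.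

With 79 pairs of 54 reactions of this class counted, a barrier's move has a median size of 0.3 kcal/mol, a gap's move one of 0.2 kcal/mol, and eight of ten gaps move by no more than 0.3 kcal/mol; the order that is called in the gas phase, in 64 pairs, stands in the conductor-like model of toluene in 64, is turned round in none and is too close to call in none; this pair is one of those counted.

With a further pair of the class in view, the gap in the gas phase stands for the gap in the conductor-like model of toluene, give or take 0.3 kcal/mol in eight cases of ten; a barrier by itself moves by 0.3 kcal/mol in the median, more than a gap (0.2 kcal/mol) but less than twice as far; how true the continuum model is lies outside these numbers.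

The gap of this pair moves by 0.2 kcal/mol, which lies within the 0.3 kcal/mol that covers eight cases of ten; the pair's order holds: the cyclopentyl member has the lower barrier in the gas phase and in the conductor-like model of toluene.

How often such an estimate holds was counted on some computed cases of the class; for further cases it may hold less often.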